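`CC(C)/[CH:7]=[S+:4]/[O-:8].Brc1ccc([CH:5]=[CH2:1])cc1>>CC(C)[C@@H:7]1[S:4][O:8][C@@H:5](c2ccc(Br)cc2)[CH2:1]1`

`CC(C)/[CH:7]=[S+:4]/[O-:8].C1CC([CH:5]=[CH2:1])C1>>CC(C)[C@@H:7]1[S:4][O:8][C@@H:5](C2CCC2)[CH2:1]1`

The pair shown is made of two reactions of a single class: from left to right as drawn, a 1,3-dipolar cycloaddition of a sulfine (a thiocarbonyl oxide) to an alkene each time.

Both reactions use the same sulfine on the left-hand side: an isopropyl group on C7, C7 double-bonded to S4, and S4 bonded to O8, with a formal plus charge on S4 and a formal minus charge on O8. Its partner in each case is a terminal alkene, with a double bond between C5 and the methylene end, C1. On the right-hand side of each reaction stands one molecule, built around a five-membered ring that runs C7, S4, O8, C5, C1 and back to C7.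

The right-hand side has two bonds that the left-hand side lacks: C7-C1 forms, and O8-C5 forms. C7-S4 drops to a single bond, and C1-C5 drops to a single bond. As drawn, no bond is lost outright, and the two formal charges are gone from the right-hand side.

The one change from member to member is the group on C5. In the 4-bromophenyl member, it is a benzene ring joined to C5 through one ring carbon, with bromine para to that carbon. In the cyclobutyl member, it is a four-membered carbon ring, also joined to C5 through one ring carbon. On the left-hand side, this group stands directly on the alkene carbon C5. On the right-hand side, it stands directly on the ring carbon C5, which is bonded to O8 and C1. Either way, it sits on an atom whose bonds change.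

Gas phase and electronic energy are common to the four reaction energies; at neither level is a structure relaxed again: reactants and products stand as optimised at B3LYP-D3(BJ)/def2-SVP; lower means more negative or less positive, and a lower member is named only where the two differ by more than 1.0 kcal/mol; right-hand side less left-hand side, taken between the separate, relaxed molecules of the two sides: that is either member's reaction energy.

At B3LYP/def2-SVP the 4-bromophenyl member shows a reaction energy of -34.2 kcal/mol, the cyclobutyl member one of -37.6 kcal/mol; the difference comes to 3.4 kcal/mol, and the lower value belongs to the cyclobutyl member.

Taken at B3LYP-D3(BJ)/def2-SVP, the reaction energy is -43.7 kcal/mol in the 4-bromophenyl member's case and -46.8 kcal/mol in the cyclobutyl member's, so that the cyclobutyl member lies 3.1 kcal/mol lower.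

Run the cyclobutyl member's reaction forwards and the 4-bromophenyl member's backwards, on paper: the energy of that exchange is the cyclobutyl member's reaction energy less the 4-bromophenyl member's.

The 4-bromophenyl member's reaction energy shifts by -9.5 kcal/mol between B3LYP/def2-SVP and B3LYP-D3(BJ)/def2-SVP; the cyclobutyl member's shifts by -9.2 kcal/mol; with its sign, the difference is -3.4 kcal/mol before and -3.1 kcal/mol after the change, 0.3 kcal/mol apart.

For this class the count runs over 480 pairs, which draw on 376 reactions: the median sizes are 9.4 kcal/mol for the shift of a reaction energy and 0.5 kcal/mol for the change of a difference; in eight pairs out of ten the change stays at 1.2 kcal/mol or less; a lower member is named at B3LYP/def2-SVP in 372 pairs; at B3LYP-D3(BJ)/def2-SVP that member stays lower in 347, gives way in none, and the call is too close in 25; that count includes this pair.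

For a pair of the class that was not counted, take the difference at B3LYP-D3(BJ)/def2-SVP to be its value at B3LYP/def2-SVP: within 1.2 kcal/mol of that value eight times out of ten; of the 372 ranked pairs the ranking survives in 347; one reaction energy alone shifts by 9.4 kcal/mol in the median, at least double the 0.5 kcal/mol of a difference; the counts compare one setting with the other and give no verdict on either level.

This pair's own difference changes by 0.3 kcal/mol between the two settings, within the rule's 1.2 kcal/mol; and the cyclobutyl member keeps the lower reaction energy from B3LYP/def2-SVP to B3LYP-D3(BJ)/def2-SVP.

How often such an estimate holds was counted on some computed cases of the class; for further cases it may hold less often.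

A basis as small as def2-SVP describes oxidised sulfur poorly. On the same geometries the more reliable ωB97M-V/def2-TZVP gives reaction energies of -35.7 kcal/mol for the 4-bromophenyl member and -37.9 kcal/mol for the cyclobutyl member.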